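`[N-:9]=[N+:3]=[O:6].C[C:4](CC#N)=[CH2:8]`

At the saddle point of this step the reacting atoms form a ring of five atoms: N9, N3, O6, C8 and C4. Three of them come from one molecule and two from the other, and the step as drawn reads `[N-:9]=[N+:3]=[O:6].C[C:4](CC#N)=[CH2:8]>>C[C@:4]1(CC#N)[N:9]=[N:3][O:6][CH2:8]1`.

In the first molecule the three atoms make a chain with N3 at its centre; N3 bears the formal positive charge and N9 the formal negative one. In the second, C8 is a methylene end, and C4 carries a methyl group and a side chain that ends in the cyano group. Two bonds form: O6-C8 joins one end of the chain to the methylene end, and N9-C4 joins the other end of the chain to the substituted carbon. C8-C4 drops to a single bond. O6-N3 drops to a single bond as well. The product as drawn carries no formal charges. As drawn, from left to right, this step is a 1,3-dipolar cycloaddition of nitrous oxide to an alkene.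

What remains open is a matter of energy. How high does the saddle point stand above the separated molecules? How far does that figure differ from one level of theory to another? And what is the energy of the step between its two sides?

The saddle point and the minima on both sides were optimised at B3LYP-D3(BJ)/def2-SVP, and each other level in this discussion is a single point on those geometries. The level is B3LYP-D3(BJ)/def2-SVP in the gas phase, the energies are given in electronic energy and a barrier is counted from the separated molecules, unless something else is named.

The shifts come first, each counted from the geometry's own level. The first single point changes the functional and keeps the basis set. In electronic energy in the gas phase, the change from B3LYP-D3(BJ)/def2-SVP to PBE0-D3(BJ)/def2-SVP//B3LYP-D3(BJ)/def2-SVP moves the barrier, counted from the separated molecules, by 0.5 kcal/mol: the two values count as about the same. The second keeps that functional and changes the basis set. In electronic energy in the gas phase, the change from B3LYP-D3(BJ)/def2-SVP to PBE0-D3(BJ)/def2-TZVP//B3LYP-D3(BJ)/def2-SVP raises the barrier, counted from the separated molecules, by 3.1 kcal/mol. The third keeps that basis set and takes another functional. In electronic energy in the gas phase, the change from B3LYP-D3(BJ)/def2-SVP to ωB97M-V/def2-TZVP//B3LYP-D3(BJ)/def2-SVP raises the barrier, counted from the separated molecules, by 5.4 kcal/mol.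

The barriers themselves stand in the same order of levels. The barrier in electronic energy above the separated molecules in the gas phase, always with the saddle point and the minima on both sides as optimised at B3LYP-D3(BJ)/def2-SVP, comes to 25.1 kcal/mol at B3LYP-D3(BJ)/def2-SVP, 25.6 kcal/mol at PBE0-D3(BJ)/def2-SVP, 28.2 kcal/mol at PBE0-D3(BJ)/def2-TZVP and 30.5 kcal/mol at ωB97M-V/def2-TZVP.

Now the reaction energies, again in that order. The step carries a -6.8 kcal/mol reaction energy at B3LYP-D3(BJ)/def2-SVP in the gas phase, in electronic energy, between the separate, relaxed molecules of the two sides. Next in the order stands a -11.6 kcal/mol reaction energy at PBE0-D3(BJ)/def2-SVP//B3LYP-D3(BJ)/def2-SVP in the gas phase, in electronic energy, between the separate, relaxed molecules of the two sides. Then comes a -9.8 kcal/mol reaction energy at PBE0-D3(BJ)/def2-TZVP//B3LYP-D3(BJ)/def2-SVP in the gas phase, in electronic energy, between the separate, relaxed molecules of the two sides. The order closes with a -11.4 kcal/mol reaction energy at ωB97M-V/def2-TZVP//B3LYP-D3(BJ)/def2-SVP in the gas phase, in electronic energy, between the separate, relaxed molecules of the two sides.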